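Notes on `Cn1cc[n:4]c1.COC(=O)[CH2:2][Br:9]>>COC(=O)[CH2:2][n+:4]1ccn(C)c1.[Br-:9]`.

The forecaster reasoned that N4 would come in at C2 from the side opposite the bromine. The step drawn here, read from left to right, is a Menshutkin-type alkylation of an azine or azole at nitrogen by an alkyl halide. Partner A is `Cn1cc[n:4]c1`, which bears N4, and partner B is `COC(=O)[CH2:2][Br:9]`, which bears C2 and Br9. Partner A is a five-membered ring with two nitrogens, one of them bearing a methyl group. N4 is the ring nitrogen without the methyl group. C2 is the methylene carbon between the ester group and Br9. N4-C2 forms and C2-Br9 breaks, and the drawn products are a ring cation and a bromide anion.

The forecaster judged that a primary carbon should be open to attack. It reasoned that the neighbouring ester group would help the displacement. The forecaster expected bromide to be a good leaving group. A neutral nitrogen should meet a higher barrier than an anion would. The forecaster expected the surrounding medium to ease the charge separation. The forecaster concluded with one figure for the barrier above the complex of the two partners.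

For the geometry, the forecaster assumed that the saddle point would be fairly symmetric in bond order. It reasoned that C2-Br9 would be clearly stretched from its ground-state length. The forecaster pictured N4-C2 as somewhat longer than a full single bond. Both bonds were thought to be about equally advanced, so the transition state should be central.

Now the calculation, starting with the shape of the path. Along the path the bonds change in one stage. The saddle point on that path has a single imaginary frequency of 454i cm-1 and an angle N4-C2-Br9 of 177° at the transition state.

The forming bond comes up next. The optimised structure has N4-C2 measuring 2.14 Å at the transition state, on the way to N4-C2 measuring 1.45 Å at the product end of the path. The blind forecast of 2.10 Å for N4-C2 at the transition state came out 0.04 Å too short, which counts as a hit.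

Then the leaving side. The path opens with C2-Br9 measuring 1.98 Å at the reactant end of the path and reaches C2-Br9 measuring 2.39 Å at the transition state. The forecast of 2.45 Å for C2-Br9 came out 0.06 Å too long, which counts as a hit.

Now for the height of the step, with the conventions written down once. Unless the sentence names something else, read every energy as electronic energy at ωB97M-V/def2-TZVP on geometries from B3LYP-D3(BJ)/ma-def2-SVP (with p functions on hydrogen) in a conductor-like polarizable continuum model of acetonitrile and every barrier as measured from the complex of the two partners; the geometries were optimised in that medium too. How much does the medium do? The barrier, counted from the separated molecules, falls by 2.9 kcal/mol on the way from the gas phase into a conductor-like polarizable continuum model of acetonitrile, at B3LYP-D3(BJ)/ma-def2-SVP (with p functions on hydrogen), both on the geometries optimised in a conductor-like polarizable continuum model of acetonitrile, in electronic energy. Next, the spread across methods. Keeping the structures of the saddle point and of the minima on both sides as B3LYP-D3(BJ)/ma-def2-SVP (with p functions on hydrogen) gave them, the barrier in electronic energy above the complex of the two partners in a conductor-like polarizable continuum model of acetonitrile is 11.9 kcal/mol at B3LYP-D3(BJ)/ma-def2-SVP (with p functions on hydrogen), 12.3 kcal/mol at B3LYP-D3(BJ)/def2-TZVP, 14.2 kcal/mol at PBE0-D3(BJ)/def2-TZVP, 18.1 kcal/mol at ωB97X-D/def2-TZVP and 17.2 kcal/mol at ωB97M-V/def2-TZVP. The blind forecast of 21.0 kcal/mol for the barrier in electronic energy above the complex of the two partners at ωB97M-V/def2-TZVP//B3LYP-D3(BJ)/ma-def2-SVP (with p functions on hydrogen) in a conductor-like polarizable continuum model of acetonitrile came out 3.8 kcal/mol too high.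

Across the whole step the calculation gives a reaction energy of -23.8 kcal/mol in electronic energy between the minima at the two ends of the path at ωB97M-V/def2-TZVP//B3LYP-D3(BJ)/ma-def2-SVP (with p functions on hydrogen) in a conductor-like polarizable continuum model of acetonitrile.

Where does the energy at the saddle point go? Each partner has to be bent into its saddle-point shape. The electronic distortion energy of partner B at B3LYP-D3(BJ)/ma-def2-SVP (with p functions on hydrogen) in a conductor-like polarizable continuum model of acetonitrile, 18.1 kcal/mol, is larger than that of partner A, 0.5 kcal/mol. Against that stands an electronic interaction energy of -11.5 kcal/mol between the two distorted partners at the transition state at B3LYP-D3(BJ)/ma-def2-SVP (with p functions on hydrogen) in a conductor-like polarizable continuum model of acetonitrile.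

Charge next, and a definition for later reference. By bond order is meant the Wiberg bond order in the IAO basis, by charge the IAO charge, at B3LYP-D3(BJ)/ma-def2-SVP (with p functions on hydrogen). The nitrogen goes from -0.41 e on N4 at the reactant end of the path to -0.24 e on N4 at the transition state. The bromine goes from -0.07 e on Br9 at the reactant end of the path to -0.52 e on Br9 at the transition state. Per molecule, partner A has given up 0.30 e of charge at the transition state, and partner B has taken up 0.30 e of charge at the transition state.

Last question: how far have the bonds come? The saddle point carries a bond order of 0.31 for N4-C2 at the transition state and a bond order of 0.53 for C2-Br9. N4-C2 has made 32% of its change in bond order, and C2-Br9 has made 46% of its change in bond order. On average the two forming and breaking bonds stand at 39% of their change in bond order. The blind forecast that the transition state would be central does not hold: the transition state is early.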